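Reacting atoms and their neighbours, as drawn: `C[CH:6]=[N+:8]=[N-:7].C[C:2]#[C:5]c1ccccn1>>C[C@@H:6]1[N:8]=[N:7][C:2](C)=[C:5]1c1ccccn1`. On the left, C6 carries a methyl group and one hydrogen and is double-bonded to N8, which has the formal plus charge; N7 stands at the end of the chain with the formal minus charge. On the alkyne, C2 carries a methyl group. C5 carries a pyridine ring, attached through the ring carbon next to the ring nitrogen. Neither alkyne carbon has a hydrogen. C6-C5 forms and N7-C2 forms. C6-N8 drops to a single bond. The triple bond C5-C2 appears as a double bond in the product. In the product ring of five atoms, C6 keeps its methyl group and its hydrogen, C2 keeps its methyl group, C5 keeps the pyridine ring, and N8 and N7 are joined by a double bond.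

The step drawn here, read from left to right, is a 1,3-dipolar cycloaddition of a diazo compound to an alkyne.

Now what the structures alone might suggest. The forecaster reasoned that the pyridine ring would lower the accepting orbital of the alkyne and help the barrier somewhat. The methyl groups were expected to be roughly neutral overall. The forecaster reasoned that two new sigma bonds would make the step well downhill. It thought that the loss of the dipole's allylic stabilization would temper that release of energy.

One saddle point can be quoted as several correct barriers, and I want each one noted with its zero. My default from here on: unless something else is named, an energy here is an electronic energy at ωB97M-V/def2-TZVP on geometries from B3LYP-D3(BJ)/def2-SVP in the gas phase, and a barrier is counted from the separated molecules. Under that convention the calculation has a barrier in electronic energy above the separated molecules at ωB97M-V/def2-TZVP//B3LYP-D3(BJ)/def2-SVP in the gas phase that comes to 12.3 kcal/mol. The blind forecast of 16.0 kcal/mol for the barrier in electronic energy above the separated molecules at ωB97M-V/def2-TZVP//B3LYP-D3(BJ)/def2-SVP in the gas phase came out 3.7 kcal/mol too high.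

The other possible zero is the complex that the two partners form at the reactant end of the path. From that complex the calculation gives a barrier in electronic energy above the complex of the two partners at ωB97M-V/def2-TZVP//B3LYP-D3(BJ)/def2-SVP in the gas phase that comes to 17.5 kcal/mol. Counted from the complex of the two partners the barrier in electronic energy at B3LYP-D3(BJ)/def2-SVP in the gas phase is 8.4 kcal/mol higher than counted from the separated molecules. The depth of the complex is no sharp number here: in a double-zeta basis close partners borrow each other's basis functions, and that lowers both the complex and the transition state by a few kcal/mol against the separated molecules.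

Next question: what happens to the number when the geometries stay put and only the method changes? With the saddle point and the minima on both sides kept as optimised at B3LYP-D3(BJ)/def2-SVP, the barrier in electronic energy above the separated molecules in the gas phase comes to 8.5 kcal/mol at B3LYP-D3(BJ)/def2-SVP, 14.0 kcal/mol at M06-2X/def2-TZVP, 12.9 kcal/mol at ωB97X-D/6-311+G(d,p) and 12.3 kcal/mol at ωB97M-V/def2-TZVP. Set against B3LYP-D3(BJ)/def2-SVP, M06-2X/def2-TZVP//B3LYP-D3(BJ)/def2-SVP raises the barrier, counted from the separated molecules, by 5.5 kcal/mol, both in electronic energy in the gas phase. Set against B3LYP-D3(BJ)/def2-SVP, ωB97X-D/6-311+G(d,p)//B3LYP-D3(BJ)/def2-SVP raises the barrier, counted from the separated molecules, by 4.4 kcal/mol, both in electronic energy in the gas phase.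

The continuum solvent models come last, two of them for each of two solvents. Going from the gas phase to a conductor-like polarizable continuum model of acetonitrile at B3LYP-D3(BJ)/def2-SVP, in electronic energy, raises the barrier, counted from the separated molecules, by 3.7 kcal/mol; going from the gas phase to the SMD (solvation model based on density) continuum model of acetonitrile at B3LYP-D3(BJ)/def2-SVP, in electronic energy, raises the barrier, counted from the separated molecules, by 3.4 kcal/mol. The second solvent gets the same two models. Going from the gas phase to a conductor-like polarizable continuum model of toluene at B3LYP-D3(BJ)/def2-SVP, in electronic energy, raises the barrier, counted from the separated molecules, by 2.0 kcal/mol; going from the gas phase to the SMD (solvation model based on density) continuum model of toluene at B3LYP-D3(BJ)/def2-SVP, in electronic energy, raises the barrier, counted from the separated molecules, by 1.7 kcal/mol.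

Last, where the step leads. The step ends with a reaction energy in electronic energy between the separate, relaxed molecules of the two sides at ωB97M-V/def2-TZVP//B3LYP-D3(BJ)/def2-SVP in the gas phase that comes to -61.3 kcal/mol. The blind forecast of -45.0 kcal/mol for the reaction energy in electronic energy between the separate, relaxed molecules of the two sides at ωB97M-V/def2-TZVP//B3LYP-D3(BJ)/def2-SVP in the gas phase came out 16.3 kcal/mol too high. The path ends with a reaction energy in electronic energy between the minima at the two ends of the path at ωB97M-V/def2-TZVP//B3LYP-D3(BJ)/def2-SVP in the gas phase that comes to -56.0 kcal/mol. The same path also carries a reaction energy in electronic energy between the minima at the two ends of the path at B3LYP-D3(BJ)/def2-SVP in the gas phase that comes to -50.2 kcal/mol.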